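Student: How close can someone come to the barrier and the transition state of this step from the drawn structures alone?

Tutor: Begin with what the forecaster had in front of it: the two reactants and the product as drawn, the bonds that change, the level and the medium. It had no number of the calculation, neither an energy nor a length. So let us look at what it looked at. The reaction as drawn is `[CH2:8]=[CH:1][CH:6]=[O:2].Clc1ccc([CH:7]=[CH2:5])cc1>>Clc1ccc([C@H:7]2[CH2:8][CH:1]=[CH:6][O:2][CH2:5]2)cc1`. As drawn, from left to right, this step is a hetero-Diels-Alder reaction of a heterodiene with an alkene. Partner A is `[CH2:8]=[CH:1][CH:6]=[O:2]`, which bears C1, O2, C6 and C8, and partner B is `[CH2:5]=[CH:7]c1ccc(Cl)cc1`, which bears C5 and C7.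

Read the labels with care. Partner A is a chain of four atoms, C8, C1, C6 and O2, with double bonds at C8-C1 and C6-O2 and a single bond at C1-C6. Partner B has its double bond at C7-C5, and C7 is the carbon joined to the chlorine-bearing ring. Two bonds form, C8-C7 and O2-C5, and they close a ring of six atoms: C8, C1, C6, O2, C5 and C7. In the same step C1-C6 rises to a double bond, while C8-C1, C6-O2 and C7-C5 each drop to a single bond.

All of that can be read off the drawing. What comes next is the forecaster's reasoning, which goes from these atoms to the transition state. The forecaster argued that conjugation with the ring would push electron density toward C5. It reasoned that C7 would be the site that best stabilises positive charge, and that C8 would be the most electrophilic end of partner A. It expected the main contact to run from partner B to the C8 end, so C8-C7 should form well ahead of O2-C5. By the transition state the carbon-carbon bond should be fairly advanced, and the carbon-oxygen bond should still be long. The forecaster concluded that the transition state would be early, given that long carbon-oxygen bond. The forecaster expected the barrier to come from the entropy given up and from some distortion of both partners.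

Now take the calculation item by item, starting from the saddle point itself. The optimised structure carries a single imaginary frequency of 527i cm-1. Along the path the bonds change in one stage.

Look first at the carbon-carbon bond. Its final value is C8-C7 at 1.54 Å at the product end of the path, and the saddle point has C8-C7 at 2.12 Å at the transition state. The forecast of 2.05 Å for C8-C7 proved 0.07 Å too short, which counts as a hit. Then the carbon-oxygen bond, which ends as O2-C5 at 1.42 Å at the product end of the path, with O2-C5 at 2.00 Å at the transition state at the saddle point. The forecast of 2.75 Å for O2-C5 proved 0.75 Å too long.

Lengths are one ruler, and electrons give a second one for the same atoms. By bond order is meant the Wiberg bond order in the IAO basis, by charge the IAO charge, at B3LYP-D3(BJ)/def2-SVP. The bond order of C8-C7 at the transition state, 0.42, and that of O2-C5, 0.39, are about the same. Around the ring, partner A shows a bond order of 1.42 for C8-C1 at the transition state, a bond order of 1.39 for C1-C6 and a bond order of 1.47 for C6-O2. Partner B has a bond order of 1.40 for C7-C5.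

Now ask how much of the journey each forming bond has made. C8-C7 stands at 43% of its change in bond order, and O2-C5 stands at 41% of its change in bond order. C8-C7 and O2-C5 are about equally far along at the transition state, and along the path C8-C7 and O2-C5 change together. So the forecast that C8-C7 would form well ahead of O2-C5 does not hold. The two forming bonds have made 42% of their change in bond order on average at the transition state. As for the place of the saddle point on the path, the blind forecast that the transition state would be early does not hold: this is a central transition state.

That leaves the energy, and here the convention matters: here the level is ωB97M-V/def2-TZVP//B3LYP-D3(BJ)/def2-SVP in the gas phase, energies are told in free energy (low modes after Grimme, 1 M) and a barrier is measured from the complex of the two partners, save where something else is named. The path computed for this step runs through the exo saddle point, though the endo one is lower in energy. Start with the price of bending the two molecules into their shapes at the saddle point. The electronic distortion energy of partner B at B3LYP-D3(BJ)/def2-SVP in the gas phase, 11.3 kcal/mol, is smaller than that of partner A, 18.9 kcal/mol. Against that price stands an electronic interaction energy of -10.2 kcal/mol between the two distorted partners at the transition state at B3LYP-D3(BJ)/def2-SVP in the gas phase. The step as a whole comes with a reaction energy that comes to -18.8 kcal/mol in free energy (low modes after Grimme, 1 M) between the minima at the two ends of the path at ωB97M-V/def2-TZVP//B3LYP-D3(BJ)/def2-SVP in the gas phase.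

One question remains: how high is the pass across the methods at hand? Level after level on the same structures (the saddle point and the minima on both sides, from B3LYP-D3(BJ)/def2-SVP), the barrier in free energy (low modes after Grimme, 1 M) above the complex of the two partners in the gas phase reads 29.0 kcal/mol at B3LYP-D3(BJ)/def2-SVP, 32.7 kcal/mol at M06-2X/6-311+G(d,p), 30.6 kcal/mol at M06-2X/6-31G(d), 33.8 kcal/mol at ωB97X-D/6-311+G(d,p) and 33.2 kcal/mol at ωB97M-V/def2-TZVP. The blind forecast of 30.0 kcal/mol for the barrier in free energy (low modes after Grimme, 1 M) above the complex of the two partners at ωB97M-V/def2-TZVP//B3LYP-D3(BJ)/def2-SVP in the gas phase proved 3.2 kcal/mol too low.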